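The forecaster saw the drawn structures, the list of bonds that change, and the method. It saw no energy, no length and no bond order. The reactant `FC(F)(F)[C@@H:3]([C:7]#[CH:9])[O:2][CH:6]=[CH2:5]` carries a trifluoromethyl group, an ethynyl group and a vinyloxy group on one carbon, C3. The product `FC(F)(F)[CH:3]=[C:7]=[CH:9][CH2:5][CH:6]=[O:2]` is an aldehyde whose chain runs on into an allene.

What has to happen can be read off the two drawings. C5-C9 forms between the end of the vinyl group and the end of the alkyne. O2-C3 breaks. C6-O2 rises to a double bond, C3-C7 rises to a double bond, C7-C9 drops from a triple to a double bond, and C5-C6 drops to a single bond. The reacting atoms O2, C3, C7, C9, C5 and C6 form a ring of six atoms at the transition state.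

How high did the climb look from the structures alone? The forecaster reasoned that the carbon-oxygen bond would run somewhat ahead of the carbon-carbon bond, so that positive charge should build up at C3. It expected the trifluoromethyl group to resist that charge and so to push the barrier above that of an ether without the group. The forecaster thought that ending in an allene would cost something as well.

How long should the two bonds be at the top? The forecaster argued that the same resistance to charge would tighten the geometry, with a breaking bond that should be stretched less and a forming bond that should be somewhat shorter than in the parent ether.

Where on the path should the top lie? The forecaster reasoned that the new carbonyl group would keep the step exothermic, and it concluded that the transition state should therefore sit midway along the path.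

Now the geometry. The optimised saddle point has C5-C9 measuring 2.11 Å at the transition state. On this forming bond, the forecast of 2.20 Å for C5-C9 was 0.09 Å too long, which counts as a hit. The breaking bond starts as O2-C3 measuring 1.41 Å at the reactant end of the path, and the saddle point shows O2-C3 measuring 1.72 Å at the transition state. The forecast of 1.92 Å for O2-C3 was 0.20 Å too long.

Next the energy, which needs a convention: unless something else is named, an energy here is an electronic energy at ωB97M-V/def2-TZVP on geometries from B3LYP-D3(BJ)/def2-SVP in the gas phase, and a barrier is counted from the minimum at the reactant end of the path. The calculation finds a 29.9 kcal/mol barrier in electronic energy above the minimum at the reactant end of the path at ωB97M-V/def2-TZVP//B3LYP-D3(BJ)/def2-SVP in the gas phase. As to the height, the blind forecast of 31.0 kcal/mol for the barrier in electronic energy above the minimum at the reactant end of the path at ωB97M-V/def2-TZVP//B3LYP-D3(BJ)/def2-SVP in the gas phase was 1.1 kcal/mol too high, which counts as a hit. Beyond the top lies a -24.4 kcal/mol reaction energy in electronic energy between the minima at the two ends of the path at ωB97M-V/def2-TZVP//B3LYP-D3(BJ)/def2-SVP in the gas phase.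

How far have the bonds come at the top? A word on the measure: the bond orders are of Wiberg's kind, in the IAO basis and the charges are IAO charges, at B3LYP-D3(BJ)/def2-SVP. In these terms C5-C9 has covered 38% of the way to its product bond order at the transition state, and O2-C3 has covered 40% of the way to its product bond order. The two forming and breaking bonds have made 39% of their change in bond order on average. Concerning the place of the saddle point on the path, the blind forecast that the transition state would be central does not hold: this is an early transition state.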